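Notes to self on this step: `c12c(C(C(C[CH:7]=[CH2:1])C1=O)=O)cccc2.C1CC([C:3]#[N+:2][O-:5])CCC1>>C(C1C(=O)c2c(cccc2)C1=O)[C@@H:7]1[CH2:1][C:3](C2CCCCC2)=[N:2][O:5]1`. Reading the drawing: C1 is the terminal methylene end of the alkene and carries no substituent. C7 carries the methylene linker to the dione ring of the substrate. C3 carries the cyclohexyl group, and N2 joins C3 to O5. N2 bears the formal positive charge and O5 the formal negative one.

This is a cycloaddition of a nitrile oxide to a terminal alkene.

In the product C1-C3 and C7-O5 are new bonds, and C1-C7 drops to a single bond. C3-N2 is drawn triple in the reactant and double in the product. A ring closes through C1, C3, N2, O5 and C7.

Now the forecaster's reasoning. The forecaster reasoned that the dione ring would act on the alkene only mildly. It thought the nitrile oxide would bend easily and expected a barrier near that of a simple alkene. The forecaster argued that contact between the cyclohexyl group and the dione substituent should lower the barrier. It reasoned that attraction between the nitrile oxide and the carbonyl groups should lower it too. The forecaster reasoned that C1-C3 should be the shorter forming bond at the saddle point, since C1 was an unhindered terminal carbon and C3 the main site of overlap. It expected C7-O5 to be the longer one, since C7 carried the substituent.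

On to the saddle point. Charges and Wiberg bond orders were taken from GFN2-xTB.

Next, how high is the step?

The energies and coordinates were obtained with OrbMol v2 (a neural network potential). The potential was built to copy ωB97M-V with def2-TZVPD. A small network trained on like steps at the potential's target DFT level corrected both geometries and energies.

The computed structure has lengths of 2.17 Å for C1-C3 and 2.28 Å for C7-O5 at the transition state.

The forecast of 2.25 Å for C1-C3 is 0.08 Å longer than the calculated value.

The forecast of 2.40 Å for C7-O5 is 0.12 Å longer than the calculated value.

The two new bonds show C1-C3 with a bond order of 0.27 and C7-O5 with a bond order of 0.19. The saddle point also shows C1-C7 with a bond order of 1.69, C3-N2 with a bond order of 2.11 and N2-O5 with a bond order of 1.36. In the product the new bonds stand as C1-C3 at 1.51 Å at the product end and C7-O5 at 1.44 Å at the product end of the path.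

Which partner gives up electrons? The substrate has given up electron density at the transition state, and the cyclohexyl nitrile oxide has taken up electron density at the saddle point.

Numbers mean gas-phase electronic energy, counted from the isolated molecules.

The calculation puts this step at a 12.3 kcal/mol barrier. One starting conformer lies behind the barrier.

The blind forecast of 11.0 kcal/mol for the barrier lies 1.3 kcal/mol under the calculated value.

For the step as a whole, the computed figure is a -51.0 kcal/mol reaction energy between the separate, relaxed molecules of the two sides.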